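Across the step `[Pd+:2]([c:5]1cc(NC(=O)c2sc(c(c2C)C(N)=O)N)cc(c1F)F)(<-[OH:4][B-:1](O)(O)[c:6]1sccc1)<-[P:3](C1CCCCC1)(C1CCCCC1)C1CCCCC1>>[Pd:2]([c:6]1cccs1)(<-[OH:4][B:1](O)O)([c:5]1cc(cc(c1F)F)NC(c1sc(N)c(c1C)C(N)=O)=O)<-[P:3](C1CCCCC1)(C1CCCCC1)C1CCCCC1`, Pd2-C6 forms and C6-B1 breaks. In kind, the step is a transmetalation from boron to palladium. At the start, Pd2 carries a positive charge and holds the aryl carbon C5, the phosphorus P3 and the oxygen O4, with P3 and O4 each giving both electrons to the metal. C5 belongs to a benzene ring bearing fluorine atoms, and that ring carries, through an amide link, a thiophene ring with methyl, amino and primary amide groups. P3 belongs to tricyclohexylphosphine. Its phosphorus carries cyclohexyl rings, and neither these nor the aryl group on C5 take part in the bond change. B1 carries the negative charge and holds O4, hydroxy groups and the thienyl carbon C6. The thienyl ring is the group that moves. At the end it sits on Pd2 through C6, both formal charges have gone, and B1 has become boric acid, still attached to the metal through O4. The origin of the coordinates and energies is a neural network potential named OrbMol v2. The drawing leaves several questions open. Where does C6 stand before the transfer begins? C6 already touches Pd2 at the start, though the drawing shows no bond between the two. Counting that contact, Pd2, O4, B1 and C6 form a ring. At the start the angle Pd2-C6-B1 is 85°, at the transition state 79°. How far has the thienyl group crossed at the saddle point? At the start Pd2-C6 is 2.36 Å, at the saddle point 2.14 Å, at the end 2.03 Å. C6-B1 is 1.65 Å at the start and 1.99 Å in the transition state. What happens to the oxygen bridge while the carbon crosses? Pd2-O4 goes from 2.13 Å at the start to 2.16 Å at the transition state. At the saddle point B1-O4 is 1.48 Å; it is 1.54 Å at the start and 1.40 Å at the end. The potential imitates ωB97M-V in def2-TZVPD. How are the groups arranged around the metal during the crossing? At the transition state C6 stands opposite P3, and O4 opposite C5. The angle C5-Pd2-O4 moves from 171° through 168° in the transition structure to 168°. What does the crossing cost, and where does it end? Barriers count from the first minimum, in gas-phase electronic energy, save where noted. The crossing demands a climb of 9.2 kcal/mol in electronic energy to the saddle point, alongside a barrier of 8.8 kcal/mol in free energy at 298 K, Grimme's treatment of low modes. The path began from a single starting conformer. The second minimum sits 6.8 kcal/mol below the first in electronic energy. In free energy at 298 K the end lies at -7.2 kcal/mol against the start. The profile also contains a return barrier of 16.0 kcal/mol in electronic energy. This is a single step of the cycle, from a complex taken as formed.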